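Which of the many numbers is "the barrier" for this step?

Let us take it slowly, starting from the drawing of the reactant, `O=[C:11]1[C@H:8]2[CH:2]=[C:4](C(F)(F)F)[C@@H:10]([O:7]1)[C:3](c1ccco1)=[CH:6]2`. The carbonyl carbon C11 and the ring oxygen O7 form a bridge between C8 and C10. C10 carries O7 and has two neighbours in the ring: C4, which bears the trifluoromethyl group, and C3, which bears the furyl ring. C2-C4 and C6-C3 are drawn as double bonds.

As drawn, from left to right, this step is a retro-Diels-Alder loss of carbon dioxide from the bicyclic adduct of a 2-pyrone and an alkyne.

C8-C11 and C10-O7 are the two bonds that break. What remains of the drawn molecule is a six-membered carbon ring, and it leaves as a benzene ring.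

The forecaster reasoned that the new benzene ring and the release of a small stable gas should push the step strongly downhill. The forecaster thought that the developing benzene ring should ease the stretching of both breaking bonds. It also expected push-pull polarization from the trifluoromethyl and furyl groups to ease the bond breaking.

Before any number, let me fix the terms: what follows is electronic energy at ωB97M-V/def2-TZVP on geometries from B3LYP-D3(BJ)/def2-SVP in the gas phase wherever nothing else is named, with each barrier counted from the reactant at its lowest located minimum. The saddle point comes with a barrier in electronic energy above the reactant at its lowest located minimum at ωB97M-V/def2-TZVP//B3LYP-D3(BJ)/def2-SVP in the gas phase that comes to 20.8 kcal/mol.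

The blind forecast of 27.0 kcal/mol for the barrier in electronic energy above the reactant at its lowest located minimum at ωB97M-V/def2-TZVP//B3LYP-D3(BJ)/def2-SVP in the gas phase came out 6.2 kcal/mol too high.

For the two sides of the step, the calculation places a reaction energy in electronic energy between the separate, relaxed molecules of the two sides at ωB97M-V/def2-TZVP//B3LYP-D3(BJ)/def2-SVP in the gas phase that comes to -44.2 kcal/mol.

The blind forecast of -46.0 kcal/mol for the reaction energy in electronic energy between the separate, relaxed molecules of the two sides at ωB97M-V/def2-TZVP//B3LYP-D3(BJ)/def2-SVP in the gas phase came out 1.8 kcal/mol too low, which counts as a hit.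

Now keep the same saddle point and change the kind of energy. The first move brings a barrier in electronic energy with zero-point energy above the reactant at its lowest located minimum at ωB97M-V/def2-TZVP//B3LYP-D3(BJ)/def2-SVP in the gas phase that comes to 18.9 kcal/mol. Next comes a barrier in enthalpy above the reactant at its lowest located minimum at ωB97M-V/def2-TZVP//B3LYP-D3(BJ)/def2-SVP in the gas phase that comes to 19.1 kcal/mol.

The free energy of activation is the difference in Gibbs free energy between the saddle point and the reactant, the quantity that enters a rate expression.

Its first version is a barrier in free energy (harmonic, 1 atm) above the reactant at its lowest located minimum at ωB97M-V/def2-TZVP//B3LYP-D3(BJ)/def2-SVP in the gas phase that comes to 18.6 kcal/mol. On the geometry's own level, going from electronic energy to free energy (harmonic, 1 atm) at B3LYP-D3(BJ)/def2-SVP in the gas phase lowers the barrier, counted from the reactant at its lowest located minimum, by 2.2 kcal/mol. The treatment of the low modes enters with a barrier in free energy (low modes after Grimme, 1 atm) above the reactant at its lowest located minimum at ωB97M-V/def2-TZVP//B3LYP-D3(BJ)/def2-SVP in the gas phase that comes to 18.7 kcal/mol. The standard state enters with a barrier in free energy (harmonic, 1 M) above the reactant at its lowest located minimum at ωB97M-V/def2-TZVP//B3LYP-D3(BJ)/def2-SVP in the gas phase that comes to 18.6 kcal/mol, and the last variant is a barrier in free energy (low modes after Grimme, 1 M) above the reactant at its lowest located minimum at ωB97M-V/def2-TZVP//B3LYP-D3(BJ)/def2-SVP in the gas phase that comes to 18.7 kcal/mol.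

Now hold the structures still and change the method instead. Keeping the structures of the saddle point and of the minima on both sides as B3LYP-D3(BJ)/def2-SVP gave them, the barrier in electronic energy above the reactant at its lowest located minimum in the gas phase is 16.4 kcal/mol at B3LYP-D3(BJ)/def2-SVP, 14.5 kcal/mol at B3LYP-D3(BJ)/def2-TZVP, 22.0 kcal/mol at M06-2X/6-31G(d), 19.9 kcal/mol at ωB97X-D/def2-TZVP and 20.8 kcal/mol at ωB97M-V/def2-TZVP.

Against the geometry's own level, going from B3LYP-D3(BJ)/def2-SVP to B3LYP-D3(BJ)/def2-TZVP//B3LYP-D3(BJ)/def2-SVP, in electronic energy in the gas phase, lowers the barrier, counted from the reactant at its lowest located minimum, by 1.9 kcal/mol. Going from B3LYP-D3(BJ)/def2-SVP to ωB97X-D/def2-TZVP//B3LYP-D3(BJ)/def2-SVP, in electronic energy in the gas phase, raises the barrier, counted from the reactant at its lowest located minimum, by 3.4 kcal/mol. Going from B3LYP-D3(BJ)/def2-SVP to M06-2X/6-31G(d)//B3LYP-D3(BJ)/def2-SVP, in electronic energy in the gas phase, raises the barrier, counted from the reactant at its lowest located minimum, by 5.6 kcal/mol.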